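Here is the step, `COC[C@@:1]1([Se@@:7](C)=[O:5])CCCC[CH2:3]1>>COC[C:1]1=[CH:3]CCCC1.C[Se:7][OH:5]`, and here are its bonds: H3-O5 forms, H3-C3 breaks and C1-Se7 breaks. Look at the left side with us. C1 is a carbon of a six-membered ring, and it carries the methoxymethyl group and the selenium atom Se7, which in turn bears a methyl group and the oxygen O5. C3 is the ring neighbour of C1, and H3 is one of its hydrogens. On the right side, O5 holds the former H3, Se7 has parted from C1, Se7-O5 drops to a single bond, and C3-C1 rises to a double bond in the ring.

As drawn, from left to right, this step is a selenoxide syn elimination.

Now we want to talk through one word, the barrier. How high is the saddle point of this step? How far does that height move when we keep the structures and change the method? And how far does it move when we change the medium?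

Before any height goes on the board, we fix our terms: unless something else is named, an energy here is an electronic energy at ωB97M-V/def2-TZVP on geometries from B3LYP-D3(BJ)/def2-SVP in the gas phase and a barrier is counted from the reactant at its lowest located minimum. On those terms the calculation finds a barrier that comes to 29.5 kcal/mol above the reactant at its lowest located minimum, in electronic energy at ωB97M-V/def2-TZVP//B3LYP-D3(BJ)/def2-SVP in the gas phase.

That is one number for one saddle point, and the same saddle point carries others. Level after level on the same structures (the saddle point and the minima on both sides, from B3LYP-D3(BJ)/def2-SVP), the barrier in electronic energy above the reactant at its lowest located minimum in the gas phase reads 21.4 kcal/mol at B3LYP-D3(BJ)/def2-SVP, 28.8 kcal/mol at M06-2X/def2-TZVP, 25.5 kcal/mol at PBE0-D3(BJ)/def2-TZVP, 27.2 kcal/mol at ωB97X-D/def2-SVP and 29.5 kcal/mol at ωB97M-V/def2-TZVP.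

We can also read these entries as steps away from the method that made the geometries, and we take them one at a time. Beginning at the top of our column, going from B3LYP-D3(BJ)/def2-SVP to M06-2X/def2-TZVP//B3LYP-D3(BJ)/def2-SVP, in electronic energy in the gas phase, raises the barrier, counted from the reactant at its lowest located minimum, by 7.4 kcal/mol. Next on the board, going from B3LYP-D3(BJ)/def2-SVP to PBE0-D3(BJ)/def2-TZVP//B3LYP-D3(BJ)/def2-SVP, in electronic energy in the gas phase, raises the barrier, counted from the reactant at its lowest located minimum, by 4.1 kcal/mol. For the third entry, going from B3LYP-D3(BJ)/def2-SVP to ωB97X-D/def2-SVP//B3LYP-D3(BJ)/def2-SVP, in electronic energy in the gas phase, raises the barrier, counted from the reactant at its lowest located minimum, by 5.8 kcal/mol.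

The medium comes last, with two solvents and two continuum models for each. With the first solvent, going from the gas phase to a conductor-like polarizable continuum model of acetonitrile at B3LYP-D3(BJ)/def2-SVP, in electronic energy, moves the barrier, counted from the reactant at its lowest located minimum, by 0.7 kcal/mol: the two values count as about the same. Beside that, going from the gas phase to the SMD (solvation model based on density) continuum model of acetonitrile at B3LYP-D3(BJ)/def2-SVP, in electronic energy, moves the barrier, counted from the reactant at its lowest located minimum, by 0.6 kcal/mol: the two values count as about the same. Turning to the second solvent, going from the gas phase to a conductor-like polarizable continuum model of toluene at B3LYP-D3(BJ)/def2-SVP, in electronic energy, moves the barrier, counted from the reactant at its lowest located minimum, by 0.5 kcal/mol: the two values count as about the same. Beside that again, going from the gas phase to the SMD (solvation model based on density) continuum model of toluene at B3LYP-D3(BJ)/def2-SVP, in electronic energy, moves the barrier, counted from the reactant at its lowest located minimum, by 0.4 kcal/mol: the two values count as about the same.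

Where does the step lead? The path shows a reaction energy of -16.0 kcal/mol between the minima at the two ends of the path, in electronic energy at B3LYP-D3(BJ)/def2-SVP in the gas phase. The same path shows a reaction energy of -13.4 kcal/mol between the minima at the two ends of the path, in electronic energy at ωB97M-V/def2-TZVP//B3LYP-D3(BJ)/def2-SVP in the gas phase.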